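Bonds to make and break, by label, in `CC(C)[C:9](=[CH2:4])[CH-:3][N+:8]#[C:1]C>>CC(C)[C:9]1=[CH:3][N:8]=[C:1](C)[CH2:4]1`: C1-C4 is the one to make, and none has to break outright. The step drawn here, read from left to right, is a 1,5-electrocyclisation of a C-vinyl nitrile ylide. The reacting atoms C1, N8, C3, C9 and C4 form an open chain in the reactant. C1 carries a methyl group and a triple bond to N8, which bears the positive charge. N8 is joined to C3, a carbon with one hydrogen and the negative charge. C3 is joined to C9, which carries an isopropyl group and a double bond to C4, the methylene end. In the step, C1-C4 forms, C1-N8 drops to a double bond, C9-C4 drops to a single bond, and C3-C9 rises to a double bond. The new bond closes a neutral five-membered ring, and both formal charges are gone. In this class one molecule passes through the saddle point; level, geometries and harmonic frequencies: B3LYP-D3(BJ)/def2-SVP, gas phase; both barriers count from the reactant at its lowest located minimum. A barrier with zero-point energy is the electronic barrier plus the change in the energy that vibrations retain at absolute zero. A correction of -0.7 kcal/mol leads from this step's barrier of 13.9 kcal/mol in electronic energy to 13.2 kcal/mol with zero-point energy. 73 steps of the class are counted: their median correction is -0.5 kcal/mol, and four of five run from -0.6 kcal/mol to -0.3 kcal/mol; this step's correction lies under that range. An estimate for a further step of the class: its electronic barrier with 0.5 kcal/mol taken off, give or take 0.2 kcal/mol; at least four counted steps in five bear that out. What the median correction gives here, 13.4 kcal/mol, misses the computed 13.2 kcal/mol by 0.2 kcal/mol: inside the margin; the margin is the longer of that range's two sides from the median, so a step beyond the end nearer the median can still lie inside it.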